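The step `[H]/N=[C:4](\[N:2]=[C:8](C)C)[O:6]C>>C[O:6][C:8](C)(C)[N:2]=[C:4]=N` starts from an open-chain neutral molecule in which the carbon C4 carries three groups: a methoxy group through O6, an imine nitrogen that bears one hydrogen, and N2. By its class are meant the steps of two public data sets, computed anew, that share its pattern of bonds formed, broken and changed in order between the same elements. All three neighbours of C4 are heteroatoms, two nitrogens and one oxygen. N2 is the link between the two carbons of interest: it is joined to C4 by a single bond and to C8 by a double bond. C8 carries two methyl groups, has no hydrogen of its own, and has no oxygen on it in the reactant. The reactant therefore holds two carbon-nitrogen double bonds, one from the hydrogen-bearing nitrogen to C4 and one from N2 to C8, with a single bond between C4 and N2 joining them. The step is an isomerisation of one molecule with no partner: both sides hold the same atoms, and the methoxy group passes from one end of the chain C4, N2, C8 to the other. C4-O6 breaks and C8-O6 forms, so one bond is lost and one is made. In the same step, C8-N2 drops to a single bond and C4-N2 rises to a double bond. The methyl group stays on O6, the hydrogen stays on its nitrogen, and the two methyl groups stay on C8. At the saddle point the reacting atoms C4, N2, C8 and O6 form a ring of four atoms. New in the product `C[O:6][C:8](C)(C)[N:2]=[C:4]=N` is a carbodiimide unit, in which C4 bears two double bonds, one to N2 and one to the hydrogen-bearing nitrogen, and a saturated C8 that bears O6.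
Both barriers are electronic energies in the gas phase, counted from the minimum at the reactant end of the path, on geometries from B3LYP-D3(BJ)/def2-SVP. This step's barrier reads 50.7 kcal/mol at B3LYP/def2-SVP and 49.8 kcal/mol at B3LYP-D3(BJ)/def2-SVP, a move by -0.9 kcal/mol. Over 72 steps of the class, computed alike, that change has a median of -0.7 kcal/mol; its middle eight tenths run from -1.3 kcal/mol to -0.2 kcal/mol: this step lies inside that span. For a next step of this class computed alike: add the class's median to the barrier at B3LYP/def2-SVP and allow for 0.6 kcal/mol: in eight of ten or more of these steps the sum lay that near the barrier at B3LYP-D3(BJ)/def2-SVP. On this step itself 50.7 kcal/mol with the median added gives 50.0 kcal/mol, 0.2 kcal/mol from the 49.8 kcal/mol at B3LYP-D3(BJ)/def2-SVP: within that allowance; with nothing added the two barriers lie 0.9 kcal/mol apart; this step is itself among the 72 steps counted.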